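`C[C:4]1=[C:6](Cl)[CH2:3][C:2](=[O:5])[CH2:9]1>>C[C:4]([C:6](Cl)=[CH2:3])=[CH2:9].[C-:2]#[O+:5]`

`C[C:4]1=[C:6](Br)[CH2:3][C:2](=[O:5])[CH2:9]1>>C[C:4]([C:6](Br)=[CH2:3])=[CH2:9].[C-:2]#[O+:5]`

One class holds both reactions shown: taken from left to right as drawn, either one is a cheletropic loss of carbon monoxide from a cyclic ketone to a diene.

The chloro member and the bromo member differ in one group, the one on C6: a chlorine atom in the chloro member, a bromine atom in the bromo member. The left-hand side of each reaction is one molecule, a five-membered cyclic ketone whose carbonyl carbon C2 is bonded to C3 and C9. The right-hand side of each is two molecules: an open-chain diene with the carbon sequence C3, C6, C4, C9, and carbon monoxide, made up of C2 and O5. C3-C2 and C9-C2 break. C3-C6 and C4-C9 rise to double bonds, C6-C4 drops to a single bond, and C2-O5 rises to a triple bond. On both sides the changed group stands on C6, an atom of C3-C6 and of C6-C4, and next to C3, one end of a broken bond.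

Reactants and products keep their gas-phase structures, and the solvent model is applied to these in a single-point calculation; the level B3LYP-D3(BJ)/def2-SVP and electronic energy are common to the four reaction energies; both reaction energies are defined alike: the difference between the separate, relaxed molecules of the two sides, with the left-hand side subtracted; reaction energies are ranked with their signs, the more negative being the lower, and not ranked at 1.0 kcal/mol or less apart.

The reaction energies in the gas phase are 31.8 kcal/mol (the chloro member) and 33.9 kcal/mol (the bromo member): the chloro member is lower in reaction energy by 2.1 kcal/mol.

In a conductor-like polarizable continuum model of acetonitrile, 33.9 kcal/mol is computed as the reaction energy of the chloro member, 36.3 kcal/mol as that of the bromo member; the difference comes to 2.4 kcal/mol, and the lower value belongs to the chloro member.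

The difference, the bromo member's reaction energy less the chloro member's, is itself a reaction energy: that of a formal exchange, the bromo member's reaction run forwards and the chloro member's run backwards.

Between the gas phase and the conductor-like model of acetonitrile the shifts in reaction energy are +2.1 kcal/mol for the chloro member, +2.4 kcal/mol for the bromo member; the difference between the two changes by 0.3 kcal/mol, from +2.1 kcal/mol to +2.4 kcal/mol.

In this class, where 320 pairs of 264 reactions are counted, by size, reaction energies shift by 2.3 kcal/mol in the median and differences change by 0.4 kcal/mol; eight in ten differences change by no more than 0.9 kcal/mol; a lower member can be named in the gas phase in 192 pairs: in the conductor-like model of acetonitrile the same member is lower in 175, the other in none, and the call is too close in 17; this pair is part of that count.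

In the case of one more pair from this class, no correction is applied: the difference in the gas phase is taken over in the conductor-like model of acetonitrile, and eight times out of ten that misses by 0.9 kcal/mol or less; the ranking is kept in 175 of 192 ranked pairs; the 0.4 kcal/mol of a difference compares with 2.3 kcal/mol for a reaction energy on its own: at least double; the 0.9 kcal/mol reflects how the differences scatter, not how accurate the continuum model is.

In this pair the difference changes by 0.3 kcal/mol, within the rule's 0.9 kcal/mol; and the chloro member keeps the lower reaction energy from the gas phase to the conductor-like model of acetonitrile.

How often such an estimate holds was counted on some computed cases of the class; for further cases it may hold less often.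

With the geometries unchanged, a better level, ωB97M-V/def2-TZVP, gives gas-phase reaction energies of +26.5 kcal/mol for the chloro member and +28.0 kcal/mol for the bromo member.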